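`Br[C:9]#[N+:1][O-:8].FC(F)(F)[CH:6]=[O:2]>>FC(F)(F)[C@H:6]1[O:8][N:1]=[C:9](Br)[O:2]1`

`[CH:9]#[N+:1][O-:8].FC(F)(F)[CH:6]=[O:2]>>FC(F)(F)[C@@H:6]1[O:8][N:1]=[CH:9][O:2]1`

Each of the two reactions drawn here, read from left to right, is a 1,3-dipolar cycloaddition of a nitrile oxide to a carbonyl group.

Same in both the bromo member and the hydrogen member: the aldehyde partner, with O2 double-bonded to C6, and C6 carrying one hydrogen and a trifluoromethyl group. Also the same: the nitrile oxide chain C9, N1, O8, drawn with C9 triple-bonded to N1, a formal positive charge on N1 and a formal negative charge on O8. Two bonds form in each reaction, C9-O2 and O8-C6. Neither reaction has a bond drawn as breaking outright. C9-N1 goes from triple to double as drawn, and O2-C6 drops to a single bond. Now the one change: the group on C9. The bromo member has a bromine atom there, the hydrogen member a hydrogen atom. C9 is itself one of the reacting atoms: it gains the new bond to O2, and the group sits right on it. Each product is a ring of five atoms: C6, O8, N1, C9, O2 in that order around it. N1 and C9 share a double bond in the ring, C6 keeps its hydrogen and trifluoromethyl group, and C9 keeps the bromine atom in the bromo member's product and the hydrogen atom in the hydrogen member's.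

Which barrier is the lower is said only for gaps over 1.0 kcal/mol; both members' barriers are counted from the separated molecules; both kinds of energy rest on the geometries computed at B3LYP-D3(BJ)/def2-SVP, and the harmonic frequencies are computed there too; all barriers here come from one level, B3LYP-D3(BJ)/def2-SVP, in the gas phase; 298.15 K and 1 atm, ideal gas, are the conditions of the free energies; from two separated molecules a barrier in free energy also counts the free motion that is lost when the two move as one at the saddle point, which the electronic energy leaves out. In electronic energy, the bromo member has a barrier of 4.6 kcal/mol and the hydrogen member one of 8.6 kcal/mol; the bromo member's is the lower by 4.0 kcal/mol. The barriers in free energy are 18.2 kcal/mol for the bromo member and 21.8 kcal/mol for the hydrogen member; the bromo member's is the lower by 3.6 kcal/mol. Going from electronic energy to free energy, the barrier of the bromo member moves by +13.6 kcal/mol, that of the hydrogen member by +13.2 kcal/mol: the gap (the hydrogen member's barrier less the bromo member's) goes from +4.0 kcal/mol to +3.6 kcal/mol and so moves by 0.4 kcal/mol. Taking the counted pairs of the class together, 38 pairs of 39 reactions, a gap moves by 0.6 kcal/mol in the median where a barrier moves by 13.4 kcal/mol (sizes alone), and by 1.4 kcal/mol or less in eight pairs of ten; taken over the 33 pairs whose gap is called in electronic energy: the same order in free energy in 28, the other order in none, too close to call in 5; this pair is among those counted. When a further pair of the class is taken up, the gap in electronic energy carries over to free energy as it is, within 1.4 kcal/mol in eight cases of ten; against a gap's 0.6 kcal/mol, a barrier's own median move is 13.4 kcal/mol: twice as much or more; these numbers leave aside how near the harmonic treatment comes to the truth. This pair's gap moves by 0.4 kcal/mol, within the allowance of 1.4 kcal/mol; and the order stands: the lower barrier is the bromo member's in electronic energy and in free energy.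

How often such an estimate holds was counted on some computed cases of the class; for further cases it may hold less often.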